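`c1(cc[c:1]([cH:9]c1)-[n:6]1[c:7](-[c:10]2[cH:3]cc(Cl)c[c:4]2[Cl:2])[n:8]c(n1)C(N[C@H]1CC[C@@H](C)CC1)=O)Cl`

A: The rings first: a triazole at the centre, a chlorophenyl ring on N6 through N6-C1, a dichlorophenyl ring on C7 through C10-C7, and, on the remaining triazole carbon, an amide whose nitrogen carries a methylcyclohexane ring.

B: Here it is: `c1(cc[c:1]([cH:9]c1)-[n:6]1[c:7](-[c:10]2[cH:3]cc(Cl)c[c:4]2[Cl:2])[n:8]c(n1)C(N[C@H]1CC[C@@H](C)CC1)=O)Cl` The dichlorophenyl ring is the moving part, turning about C10-C7.

A: What kind of motion is that?

B: The motion is a biaryl-type turn through the plane.

A: What produced the numbers?

B: The source of energies and geometries is a neural network potential named OrbMol v2.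

A: Which atoms flank the turning bond?

B: Of the four atoms beside the axis, C3 bears a hydrogen, C4 bears a chlorine, N8 is bare and N6 bears an aryl ring.

A: The forecaster, with only the drawing in hand, began from the unequal neighbours on the triazole and judged that the ortho chlorine and the aryl group on N6 held the dichlorophenyl ring well out of the triazole plane. The forecaster pictured the rings on N6 and C7 splaying apart and stacking loosely, at an angle somewhat short of perpendicular, as conjugation still pulled toward flatness and the wide exterior angles of the triazole eased crowding. The forecaster took the flat form in question as the easier passage, with the chlorine on C4 meeting only N8 and the hydrogen on C3 meeting the substituent on N6. The chlorine pressed on the nitrogen lone pair, the forecaster reasoned, while the hydrogen on C3 ran into C1 and C9, and that ring could relieve this by turning toward perpendicular. Splaying of the bond angles at C7 and C10 was thought to move the chlorine away, and regained conjugation was thought to offset a little of the cost. The forecaster therefore judged the passage moderate, well above a plain phenyl-azole twist and far below the opposite passage.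

B: Which way did the ring go in the calculation?

A: At the transition state C4 faces N8 and C3 faces N6. The passage with C4 facing N6 was not computed.

B: What happened to the ring planes?

A: The angle between the two ring planes is about 65° before the turn, 0° at the transition state and about 65° after the turn. The guess for the twist at the start, 60°, lay about 5° too narrow. A turn about N6-C1 comes with the motion.

B: Which contacts stand out?

A: At the saddle point, where C4 meets N8, Cl2···N8 is down to 2.89 Å. On the edge where C3 faces N6, the closest contact at the transition state is H3···C1 at 2.27 Å.

B: What stands behind the energies?

A: The potential stands in for ωB97M-V in def2-TZVPD.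

B: Which scale applies?

A: Energies are gas-phase electronic energy, measured from the starting minimum, unless noted. The turn takes a climb of 7.0 kcal/mol in electronic energy to the saddle point. The path began from a single starting conformer.

B: And the forecast?

A: For the barrier in electronic energy the guess, 7.0 kcal/mol, equals what was computed. Counting thermal motion gives 7.8 kcal/mol as the free energy of activation at 298 K (Grimme's treatment of low modes).

B: How do the two ends compare?

A: The end minus the start comes to 0.1 kcal/mol in electronic energy, and the two count as level.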